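The question is which bonds of this bicyclic dinitrile are gone and which are new on the product side, and what margin belongs on a further step of its class. The step is drawn as `C[C:6]1=[C:9](C#N)[C@:1]2(C#N)[CH:4]=[CH:2][C@H:10]1[CH2:7][CH2:11]2>>C[c:6]1[cH:10][cH:2][cH:4][c:1](C#N)[c:9]1C#N.[CH2:7]=[CH2:11]`. As drawn, from left to right, this step is a retro-Diels-Alder loss of an alkene from a bicyclooctadiene to an arene. C1 carries a cyano group and is bonded to C9, which carries the second cyano group. C9 is doubly bonded to C6, which carries the methyl group, and C6 is bonded to C10, which carries one hydrogen. C1 and C10 are the two bridgeheads and the two stereocentres drawn in the reactant. Three bridges join them: C9 and C6; the alkene carbons C4 and C2, each with one hydrogen; and the methylene carbons C11 and C7. The product side holds two molecules, and neither has a stereocentre. One is ethene, made up of C7 and C11. The other is a benzene ring of C1, C9, C6, C10, C2 and C4, with cyano groups on the adjacent carbons C1 and C9 and the methyl group on C6, and with C1 and C10 para to each other. C1-C11 breaks, and C10-C7 breaks. C7-C11 rises to a double bond. Only the level of the energy changes: the geometries are those of B3LYP-D3(BJ)/def2-SVP; the comparison is of electronic energies in the gas phase; each reaction energy is taken between the separate, relaxed molecules of the two sides. This step's reaction energy reads -0.4 kcal/mol at B3LYP-D3(BJ)/def2-SVP and -6.2 kcal/mol at B3LYP-D3(BJ)/def2-TZVP; that is a shift of -5.8 kcal/mol. Among the 149 steps counted for this class, shifts run from -6.6 kcal/mol to -5.8 kcal/mol in eight cases of ten, with a median of -6.1 kcal/mol; this step, one of those counted, lies at the upper end of that span. For a further step of this class, the class's rule gives its reaction energy at B3LYP-D3(BJ)/def2-TZVP as the one at B3LYP-D3(BJ)/def2-SVP less 6.1 kcal/mol, allowing 0.5 kcal/mol (how far the span above reaches from its median); that margin is on the change of level alone. This step by the rule: -0.4 kcal/mol less 6.1 kcal/mol comes to -6.5 kcal/mol, where B3LYP-D3(BJ)/def2-TZVP gives -6.2 kcal/mol, a gap of 0.3 kcal/mol, inside the margin. This step's reaction energy is better taken from ωB97M-V/def2-TZVP, which on the same geometries gives +4.5 kcal/mol. In electronic energy the step is therefore uphill, not downhill.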